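In `CN(C)C(=O)[C@H:5]([C:4]#[CH:6])[O:3][CH:8]=[CH2:1]>>CN(C)C(=O)[CH:5]=[C:4]=[CH:6][CH2:1][CH:8]=[O:3]`, the carbon C5 carries the dimethylamide group through its carbonyl carbon, the alkyne carbon C4, the oxygen O3 and one hydrogen, and O3 carries the vinyl group made up of C8 and C1. As drawn, from left to right, this step is a propargyl Claisen-type [3,3]-sigmatropic rearrangement to an allene.

What, then, is the reactant? `[CH:6]#[C:4][C@H:5]([O:3][CH:8]=[CH2:1])C(=O)N(C)C` is a tertiary amide. The carbon next to its carbonyl group, C5, is at once a stereocentre and the propargylic carbon of a terminal alkyne, and it holds a vinyl ether oxygen.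

What lies at the two far ends of the reacting chain? C6 is the alkyne end and bears one hydrogen. C1 is the methylene end of the vinyl group and bears two hydrogens. C4, between C5 and C6, bears no hydrogen, and C8, between O3 and C1, bears one.

Which bonds change? One bond breaks and one forms: O3-C5 breaks, and C1-C6 is the new bond. Four others change their order. C8-O3 rises to a double bond, C5-C4 rises to a double bond, C1-C8 drops to a single bond, and C4-C6 goes from triple to double.

What shape do the reacting atoms take at the saddle point? C1, C8, O3, C5, C4 and C6 form a ring of six atoms there.

What is new in the product `CN(C)C(=O)[CH:5]=[C:4]=[CH:6][CH2:1][CH:8]=[O:3]`? C5, C4 and C6 now make up an allene. C5 bears the dimethylamide group and its hydrogen, C6 bears its hydrogen and the methylene C1, and that methylene carries an aldehyde group, made up of C8 and O3.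

Electronic energies in the gas phase, barriers from the reactant at its lowest located minimum; both levels on geometries from B3LYP-D3(BJ)/def2-SVP. At B3LYP/def2-SVP this step's barrier is 28.5 kcal/mol, at B3LYP-D3(BJ)/def2-SVP 27.9 kcal/mol: a move by -0.6 kcal/mol. In its class, 112 steps computed alike, the same change comes to -2.3 kcal/mol in the median and to between -3.9 kcal/mol and -1.1 kcal/mol in eight of ten: this step lies over the upper end of that span. A next step of this class computed alike: its barrier at B3LYP/def2-SVP plus the class's median, give or take 1.6 kcal/mol, is what to expect at B3LYP-D3(BJ)/def2-SVP: it held in eight of ten or more of these steps. This step's own sum, 26.2 kcal/mol, misses its barrier at B3LYP-D3(BJ)/def2-SVP by 1.7 kcal/mol: more than the allowance; without the median added the miss is 0.6 kcal/mol; this step is itself among the 112 steps counted.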